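`Fc1ccccc1[C:2]1=[CH:7][CH:5]=[CH:9][CH2:6][S:3]1>>Fc1ccccc1[C:2](/[CH:7]=[CH:5]\[CH:9]=[CH2:6])=[S:3]`

`COC(=O)[C:2]1=[CH:7][CH:5]=[CH:9][CH2:6][S:3]1>>COC(=O)[C:2](/[CH:7]=[CH:5]\[CH:9]=[CH2:6])=[S:3]`

The two reactions drawn here belong to one class: read from left to right, each is a six-electron ring opening of a 2H-thiopyran, in which the bond from sulfur to the saturated ring carbon breaks, to an open-chain thiocarbonyl compound with a cis middle double bond.

One group on C2 is the single change between the two structures. The 2-fluorophenyl member carries a benzene ring there, with fluorine on the ring carbon next to the point of attachment. The methoxycarbonyl member carries a methyl ester there, joined through its carbonyl carbon. Everything else is the same in both. Each starting material is a six-membered ring of S3, C2, C7, C5, C9 and C6, with double bonds between C2 and C7 and between C5 and C9, and with C6 as the saturated methylene carbon between C9 and S3.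

In both reactions one bond breaks, S3-C6, and no new bond forms. The double bonds shift along the chain: S3-C2 rises to a double bond, C7-C2 drops to a single bond, C5-C7 rises to a double bond, C9-C5 drops to a single bond, and C6-C9 rises to a double bond. The changed group sits on C2, an atom that keeps all its neighbours. C2 is next to S3, one end of the breaking bond. Each product is an open chain, with the group on the thiocarbonyl carbon at one end, a cis double bond in the middle and a methylene end at C6.

Each structure is the one optimised at B3LYP-D3(BJ)/def2-SVP, whatever the level of its energy; a gap is called only where it is larger than 1.0 kcal/mol; electronic energy and the gas phase hold for every barrier here; the two barriers have one kind of zero: the reactant at its lowest located minimum.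

For the 2-fluorophenyl member the barrier at M06-2X/def2-TZVP is 32.8 kcal/mol, for the methoxycarbonyl member it is 34.7 kcal/mol, a gap of 1.9 kcal/mol with the 2-fluorophenyl member as the lower.

The 2-fluorophenyl member comes to a barrier of 33.5 kcal/mol at ωB97M-V/def2-TZVP, the methoxycarbonyl member to one of 35.8 kcal/mol: the 2-fluorophenyl member has the lower one, by 2.3 kcal/mol.

With the change of level the 2-fluorophenyl member's barrier moves by +0.7 kcal/mol and the methoxycarbonyl member's by +1.1 kcal/mol; with its sign, as the methoxycarbonyl member's barrier less the 2-fluorophenyl member's, the gap reads +1.9 kcal/mol and then +2.3 kcal/mol: a move of 0.4 kcal/mol.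

With 263 pairs of 242 reactions of this class counted, the same change of level moves a barrier by 1.2 kcal/mol in the median and a pair's gap by 0.2 kcal/mol, sizes without sign; eight of ten gaps move by 0.4 kcal/mol or less; the order that is called at M06-2X/def2-TZVP, in 154 pairs, stands at ωB97M-V/def2-TZVP in 148, is turned round in none and is too close to call in 6; this pair is one of those counted.

When a further pair of the class is taken up, the gap at M06-2X/def2-TZVP stands for the gap at ωB97M-V/def2-TZVP, give or take 0.4 kcal/mol in eight cases of ten; a barrier by itself moves by 1.2 kcal/mol in the median, at least twice as far as a gap (0.2 kcal/mol); these numbers leave aside how near either level comes to the truth.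

With 0.4 kcal/mol, the move of this pair's gap lies within the 0.4 kcal/mol that eight of ten keep; the order of the two holds, with the 2-fluorophenyl member the lower at M06-2X/def2-TZVP as at ωB97M-V/def2-TZVP.

How often such an estimate holds was counted on some computed cases of the class; for further cases it may hold less often.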